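`[H]/[N:9]=[CH:6]\C=C.[H]/N=[CH:7]\[NH:2]C`

The bonds of this step change in a ring of four reacting atoms at the saddle point, C6, C7, N2 and N9, and the reaction as drawn is `[H]/[N:9]=[CH:6]\C=C.[H]/N=[CH:7]\[NH:2]C>>[H]/N=[CH:7]\[CH:6](C=C)[NH:9][NH:2]C`. Sorted by what happens to the bonds, this step stands with steps that start from two molecules, from a public data set, recomputed at one level, in which likewise a carbon-carbon bond forms, a nitrogen-nitrogen bond forms, a carbon-nitrogen bond breaks and a carbon-nitrogen double bond becomes a single bond. In the steps of one class the same bonds change and the same ones share an atom; the members have at most 10 non-hydrogen atoms. One molecule, `[H]/[N:9]=[CH:6]\C=C`, is the imine of propenal: N9 is double-bonded to C6 and carries one hydrogen, and C6 carries one hydrogen and a vinyl group. The other, `[H]/N=[CH:7]\[NH:2]C`, is a formamidine with a methyl group on one nitrogen: C7 carries one hydrogen, a double bond to an unlabelled imine nitrogen with its own hydrogen, and a single bond to N2, and N2 carries one hydrogen and the methyl group. Each molecule brings two of the reacting atoms, C6 and N9 from the imine, C7 and N2 from the formamidine. C7-C6 forms and joins the two carbon atoms. N2-N9 forms and joins the two nitrogen atoms. N2-C7 breaks, and C6-N9 drops to a single bond. In the product, C6 bears one hydrogen, the vinyl group, C7 and N9; C7 bears one hydrogen, the imine nitrogen and C6; N9 bears one hydrogen, C6 and N2; and N2 bears one hydrogen, the methyl group and N9. The two barriers are taken from the separated molecules; one level serves throughout, B3LYP-D3(BJ)/def2-SVP in the gas phase, for geometries and harmonic frequencies too; in this class two molecules meet at the saddle point. Zero-point energy is what a molecule's vibrations keep at absolute zero; a barrier takes in its change from starting point to saddle point. With zero-point energy the barrier of this step reads 73.9 kcal/mol, in electronic energy 72.8 kcal/mol: they differ by the correction, +1.1 kcal/mol. +0.7 kcal/mol is the median correction over 44 of the class's steps, and 0.0 kcal/mol to +1.3 kcal/mol holds four in five of them; the step told here lies inside that range. To estimate a further step of this class, add 0.7 kcal/mol to its electronic barrier and expect to be within 0.7 kcal/mol, as for at least four in five counted steps. 72.8 kcal/mol plus 0.7 kcal/mol makes 73.5 kcal/mol; computed: 73.9 kcal/mol; the gap, 0.4 kcal/mol, lies inside the margin.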